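Two bonds have to be made in `Fc1c(F)c(F)c([N:1]=[N+:6]=[N-:7])c(F)c1F.NC(=O)[CH:8]=[CH2:4]>>NC(=O)[C@@H:8]1[N:1](c2c(F)c(F)c(F)c(F)c2F)[N:6]=[N:7][CH2:4]1`: N1-C8 and N7-C4. None has to be broken outright. N1-N6 drops to a single bond, and C8-C4 drops to a single bond. N7-N6 is drawn double on both sides of the arrow.

What does the azide bring? The azide `[N-:7]=[N+:6]=[N:1]c1c(F)c(F)c(F)c(F)c1F` is a chain of three nitrogen atoms, N1, N6 and N7, with a formal plus charge on N6 and a formal minus charge on N7. N1 carries a benzene ring with five fluorine atoms on it, and that ring stays on N1 throughout. The two ends of the chain, N1 and N7, take the new bonds; N6, in the middle, takes none.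

And the other partner? The alkene `[CH2:4]=[CH:8]C(N)=O` has its double bond between C8 and C4. C8 carries the amide group and one hydrogen; C4 is a methylene end with two hydrogens. No bond of the amide group changes.

Which end meets which? The labels settle it: N1, the nitrogen with the fluorinated ring, joins C8, the carbon with the amide group, and N7 joins the methylene end C4. The amide group and the fluorinated ring end up on neighbouring ring atoms.

What stands at the end? The product `NC(=O)[C@H:8]1[CH2:4][N:7]=[N:6][N:1]1c1c(F)c(F)c(F)c(F)c1F` has a ring of five atoms, running C8, N1, N6, N7, C4 and back to C8. It carries no formal charges, N6 and N7 are joined by a double bond, and C8 is a stereocentre as drawn.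

And between the two ends of the path? N1-C8 and N7-C4 form in the same step, and the transition state has the amide's carbonyl group s-cis to the reacting C8-C4 double bond, with N1, N6, N7, C4 and C8 as the reacting atoms in a ring of five atoms.

How high is the barrier to this saddle point? Each number in a solvent rests on single points at the gas-phase geometries, in electronic energy at B3LYP-D3(BJ)/def2-SVP, and is set against the gas phase; the barrier is counted from the complex of the two partners; up to 0.5 kcal/mol counts as about the same. The calculation gives a barrier of 16.9 kcal/mol in the gas phase.

In acetonitrile the conductor-like model leaves the barrier unchanged to the tenth of a kcal/mol and SMD lowers it by 0.8 kcal/mol: the first counts as about the same as in the gas phase. In toluene the conductor-like model raises the barrier by 0.1 kcal/mol and SMD lowers it by 0.8 kcal/mol: the first counts as about the same as in the gas phase. Between the two solvents in the conductor-like model the barrier differs by 0.1 kcal/mol, which counts as about the same.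

By charge is meant the IAO charge. The labelled atoms are N1, N6 and N7 of the azide and C8 and C4 of the alkene, and the bonds that change at them are N1-C8, N7-C4, N1-N6, C8-C4 and N7-N6; the last changes in its computed bond order, though it is drawn double on both sides. At the transition state the labelled atoms bear 0.26 e less charge, signs aside, than at the reactant end of the path. Take 100 steps computed alike whose labelled atoms bear over 0.10 e less charge, signs aside, at the transition state: acetonitrile in the conductor-like model lowers the barrier in 31 of them, leaves it about the same in 35 and raises it in 34; this step is among the 35 with about the same barrier; in SMD acetonitrile lowers this step's barrier.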